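On the board stands `C=C(C(=O)N(C)C)/[CH:4]=[CH:2]\[CH:7]=[CH:9]/[CH3:3]>>C=C(C(=O)N(C)C)[CH2:4]/[CH:2]=[CH:7]\[CH:9]=[CH2:3]`, and we start with what sits on the reacting atoms. C3 is a methyl carbon at one end of the chain, bonded to C9. C4 stands at the other end of the two double bonds, bonded to C2, and next to it sits a carbon that carries a methylene end and the dimethylamide group. As drawn, from left to right, this step is a [1,5]-sigmatropic hydrogen shift. Reading the two sides, H3-C3 breaks and H3-C4 forms. C3-C9 rises to a double bond, C7-C2 rises to a double bond, C9-C7 drops to a single bond and C2-C4 drops to a single bond.

Nobody at this board can read a height off the drawing. How high does the saddle point of this step stand, and what energy separates its two ends? How far does each number differ from one level to the next? The saddle point and the minima on both sides were optimised at B3LYP-D3(BJ)/def2-SVP, and every other level we discuss is a single point on those structures.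

Unless something else is named, barriers are counted from the reactant at its lowest located minimum and given in electronic energy, in the gas phase, at B3LYP-D3(BJ)/def2-SVP. For the saddle point, the calculation gives a barrier that comes to 39.8 kcal/mol above the reactant at its lowest located minimum, in electronic energy at B3LYP-D3(BJ)/def2-SVP in the gas phase. Between the two ends of the step we have a reaction energy that comes to 3.8 kcal/mol between the reactant and the product, each at its lowest located minimum, in electronic energy at B3LYP-D3(BJ)/def2-SVP in the gas phase.

Now we take the other levels name by name, one basis set after another. What does B3LYP/def2-SVP make of these structures? This single point has a barrier that comes to 41.9 kcal/mol above the reactant at its lowest located minimum, in electronic energy at B3LYP/def2-SVP//B3LYP-D3(BJ)/def2-SVP in the gas phase. For the two ends it has a reaction energy that comes to 5.0 kcal/mol between the reactant and the product, each at its lowest located minimum, in electronic energy at B3LYP/def2-SVP//B3LYP-D3(BJ)/def2-SVP in the gas phase. Going from B3LYP-D3(BJ)/def2-SVP to B3LYP/def2-SVP//B3LYP-D3(BJ)/def2-SVP, in electronic energy in the gas phase, raises the barrier, counted from the reactant at its lowest located minimum, by 2.1 kcal/mol.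

And B3LYP/6-31G(d)? Here we write down a barrier that comes to 43.7 kcal/mol above the reactant at its lowest located minimum, in electronic energy at B3LYP/6-31G(d)//B3LYP-D3(BJ)/def2-SVP in the gas phase. The two ends come out with a reaction energy that comes to 5.0 kcal/mol between the reactant and the product, each at its lowest located minimum, in electronic energy at B3LYP/6-31G(d)//B3LYP-D3(BJ)/def2-SVP in the gas phase. Going from B3LYP-D3(BJ)/def2-SVP to B3LYP/6-31G(d)//B3LYP-D3(BJ)/def2-SVP, in electronic energy in the gas phase, raises the barrier, counted from the reactant at its lowest located minimum, by 3.9 kcal/mol.

The next name on the board is ωB97X-D/def2-SVP. Its single point yields a barrier that comes to 40.7 kcal/mol above the reactant at its lowest located minimum, in electronic energy at ωB97X-D/def2-SVP//B3LYP-D3(BJ)/def2-SVP in the gas phase. Its two ends carry a reaction energy that comes to 2.5 kcal/mol between the reactant and the product, each at its lowest located minimum, in electronic energy at ωB97X-D/def2-SVP//B3LYP-D3(BJ)/def2-SVP in the gas phase. Going from B3LYP-D3(BJ)/def2-SVP to ωB97X-D/def2-SVP//B3LYP-D3(BJ)/def2-SVP, in electronic energy in the gas phase, moves the barrier, counted from the reactant at its lowest located minimum, by 0.9 kcal/mol: the two values count as about the same.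

We write the neighbouring entry beneath it, ωB97X-D/def2-TZVP. This entry reads as a barrier that comes to 42.8 kcal/mol above the reactant at its lowest located minimum, in electronic energy at ωB97X-D/def2-TZVP//B3LYP-D3(BJ)/def2-SVP in the gas phase. Beside it we note a reaction energy that comes to 2.4 kcal/mol between the reactant and the product, each at its lowest located minimum, in electronic energy at ωB97X-D/def2-TZVP//B3LYP-D3(BJ)/def2-SVP in the gas phase. Going from B3LYP-D3(BJ)/def2-SVP to ωB97X-D/def2-TZVP//B3LYP-D3(BJ)/def2-SVP, in electronic energy in the gas phase, raises the barrier, counted from the reactant at its lowest located minimum, by 3.0 kcal/mol.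

One name remains, M06-2X/6-311+G(d,p). For the saddle point we now have a barrier that comes to 42.2 kcal/mol above the reactant at its lowest located minimum, in electronic energy at M06-2X/6-311+G(d,p)//B3LYP-D3(BJ)/def2-SVP in the gas phase. The two ends stand at a reaction energy that comes to 2.3 kcal/mol between the reactant and the product, each at its lowest located minimum, in electronic energy at M06-2X/6-311+G(d,p)//B3LYP-D3(BJ)/def2-SVP in the gas phase. Going from B3LYP-D3(BJ)/def2-SVP to M06-2X/6-311+G(d,p)//B3LYP-D3(BJ)/def2-SVP, in electronic energy in the gas phase, raises the barrier, counted from the reactant at its lowest located minimum, by 2.4 kcal/mol.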